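Let us start with what the drawing shows. In `CC[N+:9](C)(C)[O-:5]` the nitrogen N9 carries an ethyl group, two methyl groups and the oxygen O5; N9 has the formal positive charge and O5 the negative one. The other molecule, `C[NH:1]C`, has N1 with two methyl groups and the hydrogen H1. On the product side we draw `CC[N:9](C)C`, where N9 keeps its three alkyl groups and has no oxygen, and `C[N:1](C)[OH:5]`, where O5 sits between N1 and H1.

So we can list the changes straight from the drawings. N9-O5 breaks and N1-H1 breaks. N1-O5 forms and O5-H1 forms. The oxygen atom passes from one nitrogen to the other, and the hydrogen passes from N1 onto that same oxygen, all in the same step. The formal charges of the amine oxide are gone on the product side, where both molecules are drawn neutral.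

What we want to know now is how high the saddle point of this oxygen transfer lies, and what the step gives back in energy. Before we write any energy on the board, we fix the convention: the level is B3LYP-D3(BJ)/def2-SVP in the gas phase and the energies are given in electronic energy, unless something else is named; a barrier is counted from the separated molecules. For the geometry's own level we write a barrier of 31.5 kcal/mol in electronic energy above the separated molecules at B3LYP-D3(BJ)/def2-SVP in the gas phase. For the two sides of the equation the optimised molecules yield a reaction energy of -17.2 kcal/mol in electronic energy between the separate, relaxed molecules of the two sides at B3LYP-D3(BJ)/def2-SVP in the gas phase.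

Now the question that really interests us today: how does this barrier read when other levels are applied to these optimised structures? We take them by name, starting with the closest relative. The single points there yield a barrier of 34.6 kcal/mol in electronic energy above the separated molecules at B3LYP/def2-SVP//B3LYP-D3(BJ)/def2-SVP in the gas phase; set against B3LYP-D3(BJ)/def2-SVP, B3LYP/def2-SVP//B3LYP-D3(BJ)/def2-SVP raises the barrier, counted from the separated molecules, by 3.0 kcal/mol, both in electronic energy in the gas phase. Beside it we note a reaction energy of -18.4 kcal/mol in electronic energy between the separate, relaxed molecules of the two sides at B3LYP/def2-SVP//B3LYP-D3(BJ)/def2-SVP in the gas phase.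

Next we turn to the two levels with the other basis set. In the next column of the board stands a barrier of 49.7 kcal/mol in electronic energy above the separated molecules at M06-2X/def2-TZVP//B3LYP-D3(BJ)/def2-SVP in the gas phase. As for the shift, set against B3LYP-D3(BJ)/def2-SVP, M06-2X/def2-TZVP//B3LYP-D3(BJ)/def2-SVP raises the barrier, counted from the separated molecules, by 18.1 kcal/mol, both in electronic energy in the gas phase. The two sides of the equation then come out with a reaction energy of -13.8 kcal/mol in electronic energy between the separate, relaxed molecules of the two sides at M06-2X/def2-TZVP//B3LYP-D3(BJ)/def2-SVP in the gas phase.

One level remains on our board. Here the calculation finds a barrier of 47.0 kcal/mol in electronic energy above the separated molecules at ωB97M-V/def2-TZVP//B3LYP-D3(BJ)/def2-SVP in the gas phase, and with it a reaction energy of -14.5 kcal/mol in electronic energy between the separate, relaxed molecules of the two sides at ωB97M-V/def2-TZVP//B3LYP-D3(BJ)/def2-SVP in the gas phase. As for the shift of this entry, set against B3LYP-D3(BJ)/def2-SVP, ωB97M-V/def2-TZVP//B3LYP-D3(BJ)/def2-SVP raises the barrier, counted from the separated molecules, by 15.4 kcal/mol, both in electronic energy in the gas phase.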